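Which bonds have to be made and broken in `C[C:2](=O)/[C:7](N)=[CH:3]\[OH:6]>>C[C:2](=O)[OH:6].N[C:7]#[CH:3]`?

Sorted by what happens to the bonds, this step stands with steps that start from one molecule, from a public data set, recomputed at one level, in which likewise a carbon-oxygen bond forms, a carbon-carbon bond breaks, a carbon-oxygen bond breaks and a carbon-carbon double bond becomes a triple bond. Of a structure only the changing bonds, and which of them have an atom in common, decide on membership; 10 non-hydrogen atoms is the largest member's size.

C2-O6 forms, C2-C7 breaks and C3-O6 breaks, while C7-C3 rises from a double to a triple bond. The starting molecule is one open chain. C2 is the carbon of a ketone carbonyl group; it carries a methyl group and is bonded to C7. C7 carries an amino group and is doubly bonded to C3. C3 carries one hydrogen and the hydroxyl oxygen O6. As drawn, C2 and O6 stand on the same side of the C7-C3 double bond. At the saddle point, the reacting atoms C2, C7, C3 and O6 form a ring of four atoms. Two molecules come out of the step. In the first, acetic acid, C2 bears its methyl group, its carbonyl oxygen and now the hydroxyl group of O6. In the second, C7 and C3 share the triple bond of an alkyne, with the amino group on C7 and the hydrogen on C3.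

In this class one molecule passes through the saddle point; level, geometries and harmonic frequencies: B3LYP-D3(BJ)/def2-SVP, gas phase; both barriers count from the minimum at the reactant end of the path. Zero-point energy is what a molecule's vibrations keep at absolute zero; a barrier takes in its change from starting point to saddle point. -2.8 kcal/mol: that is the correction of this step, whose barrier is 76.9 kcal/mol in electronic energy and 74.1 kcal/mol with zero-point energy. In the 78 steps counted for this class the median correction is -3.4 kcal/mol, four in five from -4.2 kcal/mol to -2.4 kcal/mol; this step's correction lies inside that range. An estimate for a further step of the class: its electronic barrier with 3.4 kcal/mol taken off, give or take 1.0 kcal/mol; at least four counted steps in five bear that out. Here: 76.9 kcal/mol less 3.4 kcal/mol leaves 73.5 kcal/mol, against 74.1 kcal/mol computed: 0.6 kcal/mol apart, inside the margin.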